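Start with what stands on the atoms that react. In `Br[C:5]#[N+:2][O-:7]` a bromine atom sits on C5, C5 is bound to N2, and N2 carries O7, which bears the formal negative charge. In `C/[CH:6]=[CH:9]/c1cc(F)cc(F)c1` the double bond joins C6 and C9: C6 bears a methyl group and a hydrogen, C9 a hydrogen and a phenyl ring with two fluorine atoms. The reaction as drawn is `Br[C:5]#[N+:2][O-:7].C/[CH:6]=[CH:9]/c1cc(F)cc(F)c1>>C[C@@H:6]1[O:7][N:2]=[C:5](Br)[C@H:9]1c1cc(F)cc(F)c1`.

The step drawn here, read from left to right, is a 1,3-dipolar cycloaddition of a nitrile oxide to an alkene.

What do the structures ask of the bonds? Two bonds form, C5-C9 and O7-C6. C9-C6 drops to a single bond, and C5-N2 drops from a triple to a double bond. In the product C5 still holds the bromine atom, C6 the methyl group and C9 the fluorinated phenyl ring.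

Where was the step located? The saddle point, whose reacting atoms form a ring of five atoms, and the minima on both sides were optimised at B3LYP-D3(BJ)/def2-SVP in gas phase. Every other level is a single point on those geometries. What does each of these levels do to the barrier, and what barrier does each one give?

Energies are given in electronic energy at B3LYP-D3(BJ)/def2-SVP in the gas phase and a barrier is counted from the separated molecules, unless something else is named.

Take the levels that share one basis set, and then the two that share another. Set against B3LYP-D3(BJ)/def2-SVP, B3LYP/6-31G(d)//B3LYP-D3(BJ)/def2-SVP raises the barrier, counted from the separated molecules, by 6.4 kcal/mol; both barriers are in electronic energy in the gas phase. For the next level on that basis set, set against B3LYP-D3(BJ)/def2-SVP, B3LYP-D3(BJ)/6-31G(d)//B3LYP-D3(BJ)/def2-SVP lowers the barrier, counted from the separated molecules, by 2.6 kcal/mol; both barriers are in electronic energy in the gas phase. For the third level on it, set against B3LYP-D3(BJ)/def2-SVP, M06-2X/6-31G(d)//B3LYP-D3(BJ)/def2-SVP raises the barrier, counted from the separated molecules, by 3.8 kcal/mol; both barriers are in electronic energy in the gas phase.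

Now the second basis set. For its first level, set against B3LYP-D3(BJ)/def2-SVP, PBE0-D3(BJ)/def2-TZVP//B3LYP-D3(BJ)/def2-SVP raises the barrier, counted from the separated molecules, by 2.6 kcal/mol; both barriers are in electronic energy in the gas phase. For the remaining one, set against B3LYP-D3(BJ)/def2-SVP, ωB97M-V/def2-TZVP//B3LYP-D3(BJ)/def2-SVP raises the barrier, counted from the separated molecules, by 4.5 kcal/mol; both barriers are in electronic energy in the gas phase.

With the shifts told, what are the barriers themselves? The reference for every shift is a 4.4 kcal/mol barrier at B3LYP-D3(BJ)/def2-SVP in the gas phase, in electronic energy, above the separated molecules. The next single point gives a 10.8 kcal/mol barrier at B3LYP/6-31G(d)//B3LYP-D3(BJ)/def2-SVP in the gas phase, in electronic energy, above the separated molecules.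

For this saddle point the calculation then has a 1.8 kcal/mol barrier at B3LYP-D3(BJ)/6-31G(d)//B3LYP-D3(BJ)/def2-SVP in the gas phase, in electronic energy, above the separated molecules and a 9.5 kcal/mol barrier at B3LYP-D3(BJ)/6-31G(d)//B3LYP-D3(BJ)/def2-SVP in the gas phase, in electronic energy, above the complex of the two partners. Keep basis-set superposition in mind: with a double-zeta basis, partners that sit close use each other's basis functions, so the complex and the saddle point both come out a few kcal/mol too low relative to the separated molecules.

Three levels remain. The third single point on the shared basis set comes to an 8.2 kcal/mol barrier at M06-2X/6-31G(d)//B3LYP-D3(BJ)/def2-SVP in the gas phase, in electronic energy, above the separated molecules. The second basis set opens with a 7.0 kcal/mol barrier at PBE0-D3(BJ)/def2-TZVP//B3LYP-D3(BJ)/def2-SVP in the gas phase, in electronic energy, above the separated molecules. The series closes with an 8.9 kcal/mol barrier at ωB97M-V/def2-TZVP//B3LYP-D3(BJ)/def2-SVP in the gas phase, in electronic energy, above the separated molecules.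

Now the other end of the path. What lies between the two sides in energy at each level, taken in the same order? The reference here is a -48.8 kcal/mol reaction energy at B3LYP-D3(BJ)/def2-SVP in the gas phase, in electronic energy, between the separate, relaxed molecules of the two sides. The first two single points have a -46.4 kcal/mol reaction energy at B3LYP/6-31G(d)//B3LYP-D3(BJ)/def2-SVP in the gas phase, in electronic energy, between the separate, relaxed molecules of the two sides and a -54.7 kcal/mol reaction energy at B3LYP-D3(BJ)/6-31G(d)//B3LYP-D3(BJ)/def2-SVP in the gas phase, in electronic energy, between the separate, relaxed molecules of the two sides. The third one has a -60.8 kcal/mol reaction energy at M06-2X/6-31G(d)//B3LYP-D3(BJ)/def2-SVP in the gas phase, in electronic energy, between the separate, relaxed molecules of the two sides. The second basis set brings a -53.2 kcal/mol reaction energy at PBE0-D3(BJ)/def2-TZVP//B3LYP-D3(BJ)/def2-SVP in the gas phase, in electronic energy, between the separate, relaxed molecules of the two sides and a -57.1 kcal/mol reaction energy at ωB97M-V/def2-TZVP//B3LYP-D3(BJ)/def2-SVP in the gas phase, in electronic energy, between the separate, relaxed molecules of the two sides.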